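The forecaster saw two drawn molecules, the list of bonds that change, and the method by which the answer was to be obtained. It saw no geometry, no energy and no bond order. To name the molecules: partner A is `C[N-:9][N+:6]#[C:5]C(F)(F)F`, which bears C5, N6 and N9, and partner B is `[CH:8]#[C:4]C`, which bears C4 and C8.

What do the drawings alone tell? In partner A the chain runs from N9, which bears a methyl group and the formal negative charge, through the positively charged N6 to C5, which bears the trifluoromethyl group. In partner B the triple bond joins C4, which bears a methyl group, to C8, which bears only a hydrogen. C5-C8 forms and N9-C4 forms, and a five-membered ring with two adjacent nitrogen atoms results.

How long would the two new bonds be at the saddle point? The forecaster reasoned that the trifluoromethyl group pulls electron density out of partner A and makes C5 its electrophilic end. It thought that C8 would be the more exposed and more nucleophilic end of the triple bond. The forecaster pictured N9 as the donor end, and it expected the methyl-bearing C4 to be the less accessible carbon. The carbon-carbon contact should therefore be the shorter of the two, and the nitrogen-carbon contact should be the longer.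

How high would the barrier be? The forecaster thought that partner A would be a reactive molecule of its kind. It reasoned that the trifluoromethyl group on one side and the methyl group on the other would bring the frontier orbitals of the two partners closer. A pull from the stable ring being made was also expected to help.

Where on the path would the saddle point lie? The forecaster argued that a large release of energy and long forming bonds should place it near the reactant side, and that the shapes of both partners should still be close to their separated forms.

Now the calculation, beginning with the geometry. The optimised saddle point, in which the reacting atoms form a ring of five, has a C5-C8 distance of 2.26 Å at the transition state. On this contact, the forecast of 2.15 Å for C5-C8 came out 0.11 Å too short, which counts as a hit.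

The other contact comes next. The same structure shows an N9-C4 distance of 2.61 Å. The forecast of 2.45 Å for N9-C4 came out 0.16 Å too short.

An energy needs its convention stated: what follows is electronic energy at ωB97M-V/def2-TZVP on geometries from B3LYP-D3(BJ)/def2-SVP in the gas phase wherever nothing else is named, with each barrier counted from the complex of the two partners. The climb to the saddle point comes out as an 11.7 kcal/mol barrier in electronic energy above the complex of the two partners at ωB97M-V/def2-TZVP//B3LYP-D3(BJ)/def2-SVP in the gas phase. As to its height, the blind forecast of 12.0 kcal/mol for the barrier in electronic energy above the complex of the two partners at ωB97M-V/def2-TZVP//B3LYP-D3(BJ)/def2-SVP in the gas phase came out 0.3 kcal/mol too high, which counts as a hit.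

What remains is how far the bonds have come at that point. A word on the measures used: the bond orders are of Wiberg's kind, in the IAO basis and the charges are IAO charges, at B3LYP-D3(BJ)/def2-SVP. By that measure, C5-C8 has covered 17% of the way to its product bond order at the transition state, and N9-C4 has covered 11% of the way to its product bond order. The path ends at a reaction energy of -114.9 kcal/mol in electronic energy between the minima at the two ends of the path at ωB97M-V/def2-TZVP//B3LYP-D3(BJ)/def2-SVP in the gas phase. Concerning the position of the saddle point on the path, the blind forecast that the transition state would be early holds: this is an early transition state.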